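`N#CC[C:9]1=[CH:7][CH2:5][S:3](=O)(=O)[CH2:2]1`

Start with the groups on the left of this drawing: a sulfonyl group sits between two methylene carbons, C5 and C2, and a cyanomethyl group sits on C9, right next to C2: `N#CC[C:9]1=[CH:7][CH2:5][S:3](=O)(=O)[CH2:2]1>>N#CC[C:9]([CH:7]=[CH2:5])=[CH2:2].O=[S:3]=O`. The step drawn here, read from left to right, is a cheletropic loss of sulfur dioxide from a 3-sulfolene to a diene. What is the molecule on the left, then? It is `N#CC[C:9]1=[CH:7][CH2:5][S:3](=O)(=O)[CH2:2]1`, a five-membered ring of four carbons and one sulfur. Its one carbon-carbon double bond joins C9 to C7, and you can see that C7 bears a single hydrogen. S3 holds two oxygens, each drawn with a double bond. What do you find on the right? Two separate molecules. One is the open-chain diene `[CH2:5]=[CH:7][C:9](=[CH2:2])CC#N`, whose carbon chain runs C5, C7, C9, C2. The other is sulfur dioxide, `O=[S:3]=O`, made up of S3 and its two oxygens. Which bonds are gone? C5-S3 breaks, and C2-S3 breaks. Which bonds are new? You will find no newly joined pair of atoms, but C5-C7 rises to a double bond and C9-C2 rises to a double bond, while C7-C9 drops to a single bond. On the diene, C5 and C2 are each a methylene end with two hydrogens.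

Electronic energies in the gas phase are used throughout; one set of geometries, optimised at B3LYP-D3(BJ)/def2-SVP, serves both levels; by reaction energy is meant the difference between the separate, relaxed molecules of the two sides. From M06-2X/def2-TZVP to ωB97M-V/def2-TZVP this step's reaction energy goes from 15.7 kcal/mol to 16.3 kcal/mol; the shift is +0.6 kcal/mol. For this class (493 counted steps), the same change of level shifts the reaction energy by +0.8 kcal/mol in the median, by +0.4 kcal/mol to +1.5 kcal/mol in eight of ten; among those counted, this step lies inside that span. For a further step of this class, add 0.8 kcal/mol to its reaction energy at M06-2X/def2-TZVP to estimate the one at ωB97M-V/def2-TZVP, with a margin of 0.7 kcal/mol (how far the span above reaches from its median); what the margin covers is the shift's spread among the counted steps, not the error of either level. On this step: 15.7 kcal/mol plus 0.8 kcal/mol gives 16.5 kcal/mol; the value computed at ωB97M-V/def2-TZVP is 16.3 kcal/mol, 0.2 kcal/mol away, inside the margin.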